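`[CoH:4]<-1(<-[CH2:5]=[CH:1]1[C@]1(O)[C@@H](O[C@H](CO)[C@H]1O)n1cnc2c1ncnc2N)(<-[C-]#[O+])(<-[C-:3]#[O+])<-[C-]#[O+]`

Next to Co4 sit the hydride H4, the carbonyl ligands and a side-on alkene, C1-C5, whose inner carbon C1 carries a hydroxyl-bearing carbon of a sugar ring with adenine on it. Here is the step, start to end: `[CoH:4]<-1(<-[CH2:5]=[CH:1]1[C@]1(O)[C@@H](O[C@H](CO)[C@H]1O)n1cnc2c1ncnc2N)(<-[C-]#[O+])(<-[C-:3]#[O+])<-[C-]#[O+]>>[Co:4](<-[C-]#[O+])(<-[C-]#[O+])(<-[C-:3]#[O+])[CH2:5][CH2:1][C@]1([C@H](O)[C@@H](CO)O[C@H]1n1cnc2c1ncnc2N)O`

The step is a hydride shift from cobalt to the inner carbon of a bound alkene. The ligands of Co4 at the start include three carbon monoxide ligands. The origin of both energies and geometries is a neural network potential, OrbMol v2; OrbMol v2 aims to copy ωB97M-V/def2-TZVPD, and a small network trained at this level on like steps corrected both geometries and energies. C1-H4 forms while Co4-H4 and Co4-C1 turn into an agostic contact. It is not drawn, but at the end H4 and C1 are still held by Co4, an agostic contact. At the start C3 stands opposite H4 on Co4, and at the end it stands beside H4.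

The forecaster was given the structures, the type of step, the method and a remark on the start, but no number. The forecaster reasoned that the metal was electron-rich but held back by its carbonyls, which left H4 fairly hydridic and the bound alkene electrophilic enough to accept it. It judged that the carbonyl C3 exerted only a weak pull on the Co4-H4 bond, leaving that bond labile without being unusually long. It expected the alkene to have to rotate into line with that bond, at a cost in energy, as the metal gave up some of its donation to the alkene and the sugar-bearing group swung past the carbonyls. It reasoned that the tertiary carbinol carbon beside C1 added strain yet pushed the step forward, with the metal ending on the unhindered C5. It judged delivery of hydrogen to the substituted C1 slightly unfavourable electronically, lifting the barrier a little above that of the parent ethylene case. The forecaster expected an easy shift with an early to mid-way saddle point of strong agostic character, H4 staying close to Co4 while C1 approached. It settled on a modest barrier, with Co4-H4 stretched only slightly and C1-H4 still long.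

Now the calculation, energy first. Numbers mean gas-phase electronic energy, measured from the starting minimum. The step climbs over a barrier of 10.0 kcal/mol. One initial conformer lies behind the barrier. For the barrier the guess, 10.0 kcal/mol, equals what was computed. The end minus the start comes to -0.3 kcal/mol, and the two count as level.

On to the hydrogen in flight. At the top C1-H4 is 1.72 Å, at the finish 1.17 Å. On C1-H4 in the transition structure the forecaster said 1.62 Å, which is 0.10 Å too short. Co4-H4 moves from 1.47 Å through 1.49 Å at the top to 1.75 Å. On Co4-H4 at the transition state the forecaster gave 1.55 Å, which is 0.06 Å too long. The angle Co4-H4-C1 measures 82° at the top.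

Next, the rest of the frame around the metal. Co4-C1 is 2.07 Å at the outset, 2.12 Å at the top and 2.22 Å at the finish. Co4-C5 is 2.07 Å at the top and 1.96 Å at the finish. C1-C5 runs from 1.39 Å at the outset to 1.40 Å at the top and to 1.50 Å at the finish. Co4-C3 is 1.84 Å at the outset, 1.79 Å at the top and 1.78 Å at the finish. At the start the alkene lies across the line from Co4 to H4, and at the saddle point it is still partly turned.

Last, the bookkeeping to carry along with these numbers. All three points were computed with paired spins, as a singlet. Forms with the ligands rearranged were not computed. No other reactive group of the molecule was tried. Electronic energies hold no zero-point energy, while a hydrogen moves in this step. The calculation did not choose which carbon ends on cobalt; the drawing set it.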